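`COc1ccc([C:1]2=[C:4](C(F)(F)F)[CH2:5][O:6][C:7](=O)[CH2:9]2)cc1>>COc1ccc([C:1]([C:4](C(F)(F)F)=[CH2:5])=[CH2:9])cc1.O=[C:7]=[O:6]`

`N#CC[C:1]1=[C:4](C(F)(F)F)[CH2:5][O:6][C:7](=O)[CH2:9]1>>N#CC[C:1]([C:4](C(F)(F)F)=[CH2:5])=[CH2:9].O=[C:7]=[O:6]`

The pair shown is made of two reactions of a single class: from left to right as drawn, a retro-hetero-Diels-Alder loss of carbon dioxide from a 3,6-dihydro-2-pyranone to a diene each time.

Both reactions share one reacting core. On the left-hand side of each stands a single molecule, built on a six-membered ring of C1, C4, C5, O6, C7 and C9. In this ring a double bond joins C1 and C4, C4 carries a trifluoromethyl group, C5 and C9 are methylene carbons, and C7 is the carbonyl carbon of the ester group. On the right-hand side of each stand two molecules: carbon dioxide, built from C7, O6 and the carbonyl oxygen, and an open-chain diene with the atoms C9, C1, C4 and C5 in a row. Two bonds break, C9-C7 and C5-O6, and the ring is gone. C9-C1 rises to a double bond, C4-C5 rises to a double bond and O6-C7 rises to a double bond, while C1-C4 drops to a single bond. The one group that is changed stands on C1 on both sides, on an atom whose bonds change. In the 4-methoxyphenyl member, C1 bears a benzene ring through one ring carbon, and the methoxy group stands on the ring carbon para to it. In the cyanomethyl member, C1 bears a methylene carbon, and the cyano group stands on that methylene carbon, one atom off C1.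

The four reaction energies are electronic energies, computed for the gas phase; a difference of 1.0 kcal/mol or less is too close to call; above that, the lower reaction energy is the more negative or less positive one; both reaction energies are defined alike: the difference between the separate, relaxed molecules of the two sides, with the left-hand side subtracted; the same structures, those optimised at B3LYP-D3(BJ)/def2-SVP, are used at both levels.

The 4-methoxyphenyl member's reaction energy at B3LYP-D3(BJ)/def2-SVP amounts to 3.9 kcal/mol, the cyanomethyl member's to 2.0 kcal/mol; the difference comes to 1.9 kcal/mol, and the lower value belongs to the cyanomethyl member.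

For the reaction energy at ωB97M-V/def2-TZVP the calculation returns 1.8 kcal/mol for the 4-methoxyphenyl member and 0.3 kcal/mol for the cyanomethyl member; the difference comes to 1.5 kcal/mol, and the lower value belongs to the cyanomethyl member.

On paper, the cyanomethyl member's reaction forwards and the 4-methoxyphenyl member's backwards add up to an exchange, whose energy is the cyanomethyl member's reaction energy less the 4-methoxyphenyl member's.

As the level changes, the 4-methoxyphenyl member's reaction energy shifts by -2.1 kcal/mol, the cyanomethyl member's by -1.7 kcal/mol; with its sign, the difference is -1.9 kcal/mol before and -1.5 kcal/mol after the change, 0.4 kcal/mol apart.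

For this class the count runs over 387 pairs, which draw on 306 reactions: a reaction energy shifts by 1.3 kcal/mol in the median, a difference by 0.4 kcal/mol (sizes only); eight in ten differences change by 1.2 kcal/mol at most; of 285 pairs with a lower member at B3LYP-D3(BJ)/def2-SVP, that member is still the lower at ωB97M-V/def2-TZVP in 254, the other one in none, and the call is too close in 31; this pair is part of that count.

On a further pair from this class, take the difference at ωB97M-V/def2-TZVP to be its value at B3LYP-D3(BJ)/def2-SVP: within 1.2 kcal/mol of that value eight times out of ten; of the 285 ranked pairs the ranking survives in 254; one reaction energy alone shifts by 1.3 kcal/mol in the median, at least double the 0.4 kcal/mol of a difference; what is measured is the change of level, not the error of either level.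

In this pair the difference changes by 0.4 kcal/mol, within the rule's 1.2 kcal/mol; and the cyanomethyl member keeps the lower reaction energy from B3LYP-D3(BJ)/def2-SVP to ωB97M-V/def2-TZVP.

How often such an estimate holds was counted on some computed cases of the class; for further cases it may hold less often.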